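`CC(=O)OC[N+:6](=[CH2:3])[B-:4](F)(F)[CH2:7]/[CH:5]=[CH:8]/C>>CC(=O)OC[N:6]([CH2:3][C@H:8](C)[CH:5]=[CH2:7])[B:4](F)F`

`C/[CH:8]=[CH:5]/[CH2:7][B-:4](F)(F)[N+:6](C1CC1)=[CH2:3]>>C[C@H:8]([CH2:3][N:6](C1CC1)[B:4](F)F)[CH:5]=[CH2:7]`

As drawn, from left to right, either reaction is a transfer of the allyl group from boron to the imine carbon within the adduct of an allylborane with an imine, over a ring of six, giving an aminoborane.

Single change between the two structures: the group on N6. The acetoxymethyl member has a methylene there, bound through oxygen to an acetyl group; the cyclopropyl member has a three-membered carbon ring, attached through one ring carbon. The rest of each reactant is the same. N6 carries a formal positive charge and is double-bonded to the methylene carbon C3. B4 carries a formal negative charge, two fluorines and a bond to N6. B4 also holds a four-carbon chain: C7, a methylene, then C5, double-bonded to C8, and C8 bears a methyl group. C3, N6, B4, C7, C5 and C8 make up the ring of the transfer. In both reactions C8-C3 forms and C7-B4 breaks. In the same step C8-C5 drops to a single bond, C5-C7 rises to a double bond and N6-C3 drops to a single bond. The changed group hangs on N6, a member of that ring; N6 is next to C3 and to B4, and the bonds that form and break are at those two atoms, not at N6. In each product N6 is uncharged and carries the varied group, C3 and B4. B4 keeps its two fluorines. C3 is bonded to C8, which holds the methyl group and a terminal vinyl group made of C5 and C7.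

Electronic energy and the gas phase apply to every barrier here; both levels use one set of geometries, optimised at B3LYP-D3(BJ)/def2-SVP; a gap is called only where it is larger than 1.0 kcal/mol; for either member a barrier is the height above the reactant at its lowest located minimum.

At B3LYP-D3(BJ)/def2-SVP the calculation gives 2.8 kcal/mol for the acetoxymethyl member and 6.6 kcal/mol for the cyclopropyl member; the gap is 3.8 kcal/mol, and the lower barrier is the acetoxymethyl member's.

For the acetoxymethyl member the barrier at B3LYP-D3(BJ)/def2-TZVP is 4.0 kcal/mol, for the cyclopropyl member it is 8.1 kcal/mol, a gap of 4.1 kcal/mol with the acetoxymethyl member as the lower.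

Between B3LYP-D3(BJ)/def2-SVP and B3LYP-D3(BJ)/def2-TZVP the two barriers move by +1.2 kcal/mol (the acetoxymethyl member) and +1.5 kcal/mol (the cyclopropyl member); the gap, the cyclopropyl member's barrier less the acetoxymethyl member's, goes from +3.8 kcal/mol to +4.1 kcal/mol: a move of 0.3 kcal/mol.

Among 213 counted pairs that 158 reactions of the class form, 1.4 kcal/mol is the median size of a barrier's move and 0.2 kcal/mol that of a gap's; eight of ten gaps move by 0.4 kcal/mol or less; the order that is called at B3LYP-D3(BJ)/def2-SVP, in 136 pairs, stands at B3LYP-D3(BJ)/def2-TZVP in 128, is turned round in none and is too close to call in 8; this pair is among those counted.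

Where a further pair of the class comes in, the gap at B3LYP-D3(BJ)/def2-SVP stands for the gap at B3LYP-D3(BJ)/def2-TZVP, give or take 0.4 kcal/mol in eight cases of ten; a single barrier is another matter: its median move, 1.4 kcal/mol, is at least twice the gap's, 0.2 kcal/mol; these numbers are on the change of level alone, not on how true either level is.

The gap of this pair moves by 0.3 kcal/mol, which lies within the 0.4 kcal/mol that covers eight cases of ten; the acetoxymethyl member has the lower barrier at B3LYP-D3(BJ)/def2-SVP and at B3LYP-D3(BJ)/def2-TZVP alike: the order holds.

How often such an estimate holds was counted on some computed cases of the class; for further cases it may hold less often.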